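Read from the drawings, the two molecules carry different groups on their reacting atoms. In `CC[C:2]#[N+:5][CH2-:7]` an ethyl group sits on C2, N5 bears the formal positive charge, and C7 is a methylene end with the formal negative charge. In `C[C:3]#[C:1]c1cccnc1` a methyl group sits on C3 and a pyridine ring on C1. The step under discussion is `CC[C:2]#[N+:5][CH2-:7].C[C:3]#[C:1]c1cccnc1>>CC[C:2]1=[N:5][CH2:7][C:3](C)=[C:1]1c1cccnc1`. The step drawn here, read from left to right, is a 1,3-dipolar cycloaddition of a nitrile ylide to an alkyne. Two bonds form, C2-C1 and C7-C3, and the atoms C2, N5, C7, C3 and C1 close a five-membered ring. The ethyl group stays on C2, the methyl group on C3 and the pyridine ring on C1, while C1-C3 and C2-N5, drawn triple on the left, stand double on the right.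

The drawing leaves the energies open. How high does the saddle point lie above the separated molecules, and how far does that figure move when the same geometries are evaluated with another method? Where does the step end?

For the whole discussion, energies are given in electronic energy at ωB97M-V/def2-TZVP//B3LYP-D3(BJ)/def2-SVP in the gas phase and a barrier is counted from the separated molecules, unless something else is named. In these terms the calculation assigns the saddle point a barrier of 8.9 kcal/mol above the separated molecules, in electronic energy at ωB97M-V/def2-TZVP//B3LYP-D3(BJ)/def2-SVP in the gas phase. That figure is one of several for the same saddle point, and the same structures, evaluated anew, supply the others. Side by side, on the geometries optimised at B3LYP-D3(BJ)/def2-SVP, the saddle point's and those of the minima on both sides, the barrier in electronic energy above the separated molecules in the gas phase comes to 5.8 kcal/mol at B3LYP-D3(BJ)/def2-SVP, 7.6 kcal/mol at B3LYP-D3(BJ)/def2-TZVP, 7.2 kcal/mol at M06-2X/6-31G(d), 9.5 kcal/mol at M06-2X/def2-TZVP and 8.9 kcal/mol at ωB97M-V/def2-TZVP. Each of the other levels can now be measured against the level of the geometries themselves. In the first comparison, set against B3LYP-D3(BJ)/def2-SVP, B3LYP-D3(BJ)/def2-TZVP//B3LYP-D3(BJ)/def2-SVP raises the barrier, counted from the separated molecules, by 1.8 kcal/mol; both barriers are in electronic energy in the gas phase. In the second, set against B3LYP-D3(BJ)/def2-SVP, M06-2X/6-31G(d)//B3LYP-D3(BJ)/def2-SVP raises the barrier, counted from the separated molecules, by 1.4 kcal/mol; both barriers are in electronic energy in the gas phase. In the third, set against B3LYP-D3(BJ)/def2-SVP, M06-2X/def2-TZVP//B3LYP-D3(BJ)/def2-SVP raises the barrier, counted from the separated molecules, by 3.7 kcal/mol; both barriers are in electronic energy in the gas phase.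

What remains is where the path leads: to `CC[C:2]1=[N:5][CH2:7][C:3](C)=[C:1]1c1cccnc1`, the five-membered ring with the methyl group on C3 and the pyridine ring on C1, next to the ethyl-bearing C2. The step has a reaction energy of -83.0 kcal/mol between the minima at the two ends of the path, in electronic energy at B3LYP-D3(BJ)/def2-SVP in the gas phase. It shows a reaction energy of -89.7 kcal/mol between the minima at the two ends of the path, in electronic energy at ωB97M-V/def2-TZVP//B3LYP-D3(BJ)/def2-SVP in the gas phase.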